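The forecaster thought that this pair would be a poor match. You can look at the same picture yourself: `CS(=O)(=O)[C:1]([CH:6]=[CH2:4])=[CH2:8].Clc1ccccc1[CH:3]=[O:2]>>CS(=O)(=O)[C:1]1=[CH:6][CH2:4][O:2][C@@H:3](c2ccccc2Cl)[CH2:8]1`. As drawn, from left to right, this step is a hetero-Diels-Alder reaction of a diene with a heterodienophile. Partner A is `[CH2:4]=[CH:6][C:1](=[CH2:8])S(C)(=O)=O`, which bears C1, C4, C6 and C8, and partner B is `[O:2]=[CH:3]c1ccccc1Cl`, which bears O2 and C3.

Read the drawing before anything else. Two bonds form, C8-C3 and C4-O2, and they close a ring of six atoms in the product. The sulfonyl group stays on C1, and C1-C6 rises to a double bond, while C8-C1 and C6-C4 drop to single bonds. C3 keeps its chlorinated benzene ring, and C3-O2 drops to a single bond.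

What did the forecaster make of all that? The forecaster reasoned that the sulfonyl group drains electron density from the diene. It reasoned that the carbonyl is electron-poor as well, and it argued that no catalyst is present to activate it. It expected neither pairing of frontier orbitals to be strongly favourable. So how high a climb? The forecaster concluded that this mismatch would push the barrier up.

And the two forming bonds at the transition state? The forecaster reasoned that C8 would deliver density to the electrophilic carbonyl carbon C3. It expected C8-C3 to be the shorter of the pair, and it expected C4-O2 to be the longer, with oxygen the weaker nucleophile. Where on the path would the saddle point lie? The forecaster judged that it would sit midway between reactants and product, and that its position would count as central.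

Now open the calculation. Here the level is PBE0-D3(BJ)/def2-SVP//B3LYP-D3(BJ)/def2-SVP in the gas phase, energies are told in electronic energy and a barrier is measured from the separated molecules, save where something else is named. Is there a saddle point at all? The optimised structure has a single imaginary frequency of 550i cm-1. The reacting atoms form a ring of six atoms there, on the endo path.

How high does it stand? Level after level on the same structures (the saddle point and the minima on both sides, from B3LYP-D3(BJ)/def2-SVP), the barrier in electronic energy above the separated molecules in the gas phase reads 13.3 kcal/mol at B3LYP-D3(BJ)/def2-SVP, 28.0 kcal/mol at B3LYP/6-31G(d), 17.2 kcal/mol at M06-2X/6-31G(d), 23.4 kcal/mol at ωB97X-D/def2-TZVP and 11.9 kcal/mol at PBE0-D3(BJ)/def2-SVP. The blind forecast of 27.0 kcal/mol for the barrier in electronic energy above the separated molecules at PBE0-D3(BJ)/def2-SVP//B3LYP-D3(BJ)/def2-SVP in the gas phase proved 15.1 kcal/mol too high. And the step as a whole? It comes with a -37.3 kcal/mol reaction energy at PBE0-D3(BJ)/def2-SVP//B3LYP-D3(BJ)/def2-SVP in the gas phase, in electronic energy, between the separate, relaxed molecules of the two sides.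

What goes into the climb? Bending each molecule costs energy: the electronic distortion energy of partner A at B3LYP-D3(BJ)/def2-SVP in the gas phase, 27.9 kcal/mol, is larger than that of partner B, 10.8 kcal/mol. Once bent, the partners meet with an electronic interaction energy of -25.3 kcal/mol between the two distorted partners at the transition state at B3LYP-D3(BJ)/def2-SVP in the gas phase. Turn to the orbitals of the isolated partners, and you find that the gap from the HOMO of partner A to the LUMO of partner B at B3LYP-D3(BJ)/def2-SVP, 5.2 eV, and the gap from the HOMO of partner B to the LUMO of partner A at B3LYP-D3(BJ)/def2-SVP, 5.4 eV, are about the same.

Now the geometry of the saddle point. The optimised structure has C8-C3 at 2.14 Å at the transition state. The forecast of 2.05 Å for C8-C3 proved 0.09 Å too short, which counts as a hit. The other forming bond shows C4-O2 at 1.89 Å. The forecast of 2.35 Å for C4-O2 proved 0.46 Å too long. For comparison, the finished ring has C8-C3 at 1.54 Å at the product end of the path and C4-O2 at 1.41 Å.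

Bond orders are Wiberg bond orders in the IAO basis and charges are IAO charges, at B3LYP-D3(BJ)/def2-SVP. What has happened to the charge? Partner A has given up 0.13 e of charge at the transition state, and partner B has taken up 0.13 e of charge at the transition state.

How far have the bonds come? The forming pair shows C8-C3 with a bond order of 0.41 at the transition state and C4-O2 with a bond order of 0.46. Around the ring you read C1-C6 with a bond order of 1.43, C8-C1 with a bond order of 1.41 and C6-C4 with a bond order of 1.38. The carbonyl stands at C3-O2 with a bond order of 1.39. The two forming bonds have made 44% of their change in bond order on average. The blind forecast that the transition state would be central holds: the saddle point is central. With the geometries unchanged, a better level, ωB97M-V/def2-TZVP, gives this step a barrier of 20.6 kcal/mol and a reaction energy of -30.3 kcal/mol.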